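`CO[C:1]1=[N:8][C@@H:6](C(=O)N(C)C)[CH2:2]1>>CO[C:1](/[N:8]=[CH:6]/C(=O)N(C)C)=[CH2:2]` and `CO[C:1]1=[N:8][C@H:6](C2OCCO2)[CH2:2]1>>CO[C:1](/[N:8]=[CH:6]/C1OCCO1)=[CH2:2]`.

Taken from left to right as drawn, the one reaction is a four-electron ring opening of a 1-azetine and so is the other.

The single change between the two reactions is the group on C6: a dimethylcarbamoyl group in the dimethylcarbamoyl member, a 1,3-dioxolan-2-yl group in the 1,3-dioxolan-2-yl member. The dimethylcarbamoyl group is joined to C6 through its carbonyl carbon, the 1,3-dioxolan-2-yl group through the ring carbon between its two oxygen atoms. Each left-hand side is a four-membered ring with a methoxy group on one ring carbon. Its ring atoms are C1, which bears the methoxy group, N8, C6 and C2: C1 is double-bonded to N8, N8 singly bonded to C6, C6 to C2, and C2 back to C1. Each right-hand side is an open chain, with C2 as a methylene end, then C1, N8 and C6. In both members, C2-C6 breaks, C2-C1 rises to a double bond, N8-C6 rises to a double bond, and C1-N8 drops to a single bond. On each side the changed group stands directly on C6, one of the atoms whose bonds change: a ring atom on the left-hand side, and on the right-hand side the chain end double-bonded to N8.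

Only the level changes; the reaction energies stay electronic and in the gas phase; the same structures, those optimised at B3LYP-D3(BJ)/def2-SVP, are used at both levels; for both members the reaction energy is taken between the reactant and the product, each at its lowest located minimum, right-hand side less left-hand side; which member has the lower, that is the more negative, reaction energy is said only for differences above 1.0 kcal/mol.

At B3LYP/def2-SVP the dimethylcarbamoyl member shows a reaction energy of 1.6 kcal/mol, the 1,3-dioxolan-2-yl member one of 4.0 kcal/mol: a difference of 2.4 kcal/mol, and the dimethylcarbamoyl member lies lower.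

Taken at B3LYP-D3(BJ)/def2-SVP, the reaction energy is 1.9 kcal/mol in the dimethylcarbamoyl member's case and 4.5 kcal/mol in the 1,3-dioxolan-2-yl member's; the difference comes to 2.6 kcal/mol, and the lower value belongs to the dimethylcarbamoyl member.

On paper, the 1,3-dioxolan-2-yl member's reaction forwards and the dimethylcarbamoyl member's backwards add up to an exchange, whose energy is the 1,3-dioxolan-2-yl member's reaction energy less the dimethylcarbamoyl member's.

On going from B3LYP/def2-SVP to B3LYP-D3(BJ)/def2-SVP the reaction energy of the dimethylcarbamoyl member shifts by +0.3 kcal/mol, the one of the 1,3-dioxolan-2-yl member by +0.5 kcal/mol; the difference reads +2.4 kcal/mol at B3LYP/def2-SVP and +2.6 kcal/mol at B3LYP-D3(BJ)/def2-SVP and so changes by 0.2 kcal/mol.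

From 336 reactions of this class 399 pairs were formed and counted: 0.3 kcal/mol is the median size of a difference's change, 1.0 kcal/mol that of a reaction energy's shift; in eight pairs out of ten the change is 0.7 kcal/mol or less; 312 pairs can be ranked at B3LYP/def2-SVP, and at B3LYP-D3(BJ)/def2-SVP the ranking is unchanged in 297, reversed in 1 and lost, as too close, in 14; that count includes this pair.

Given a further pair from this class, take the difference at B3LYP-D3(BJ)/def2-SVP to be its value at B3LYP/def2-SVP: within 0.7 kcal/mol of that value eight times out of ten; the ranking is kept in 297 of 312 ranked pairs; the 0.3 kcal/mol of a difference compares with 1.0 kcal/mol for a reaction energy on its own: at least double; the counts compare one setting with the other and give no verdict on either level.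

For this pair the rule is off by 0.2 kcal/mol, a miss within the 0.7 kcal/mol that covers eight pairs in ten; at B3LYP/def2-SVP as at B3LYP-D3(BJ)/def2-SVP, the lower reaction energy belongs to the dimethylcarbamoyl member.

How often such an estimate holds was counted on some computed cases of the class; for further cases it may hold less often.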